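Notes for later, starting with the groups at the reacting atoms, read off the drawing. In the amine borane `[BH3-:1][NH3+:3]`, B1 and N3 are bonded to each other and each carries three hydrogens; B1 has the formal minus charge and N3 the formal plus. H1 is one of the hydrogens on B1, and H3 is one of those on N3. In the imine `[CH2:2]=[N:4]c1ccc(C)cc1`, C2 is a methylene end, double-bonded to N4. N4 carries a benzene ring, and that ring has a methyl group para to N4.

The step as drawn: `[BH3-:1][NH3+:3].Cc1ccc([N:4]=[CH2:2])cc1>>[BH2:1][NH2:3].Cc1ccc([NH:4][CH3:2])cc1`.

The step drawn here, read from left to right, is a transfer of two hydrogens from an amine borane to an imine.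

Two molecules stand on the product side. In `[BH2:1][NH2:3]`, B1 is bonded to N3, each of them carries two hydrogens, and the drawing has no formal charges. The amine on the other side is `[CH3:2][NH:4]c1ccc(C)cc1`. New bonds are H3-N4 and H1-C2; H3-N3 and B1-H1 are gone. H3 passes from N3 to N4, and H1 passes from B1 to C2: the boron's hydrogen ends on carbon, the nitrogen's hydrogen on nitrogen. C2-N4 drops to a single bond. C2 now has three hydrogens, which makes it a methyl group on N4. N4 carries C2, the former H3 and the ring.

A reaction energy is the difference between the separate, relaxed molecules of the two sides; the energies are electronic, in the gas phase; the geometries come from B3LYP-D3(BJ)/def2-SVP and stay the same at both levels. For this step the calculation gives a reaction energy of -35.0 kcal/mol at B3LYP-D3(BJ)/def2-SVP and of -33.6 kcal/mol at B3LYP-D3(BJ)/def2-TZVP: the reaction energy shifts by +1.4 kcal/mol. For this class (127 counted steps), the shift has a median of +1.1 kcal/mol, eight of ten from +0.5 kcal/mol to +1.8 kcal/mol; this step, one of those counted, lies inside that span. As to a further step of the class, add 1.1 kcal/mol to the value at B3LYP-D3(BJ)/def2-SVP, and the result estimates that step's reaction energy at B3LYP-D3(BJ)/def2-TZVP, give or take 0.7 kcal/mol (how far that span reaches from its median); that margin is on the change of level alone. On this step: -35.0 kcal/mol plus 1.1 kcal/mol gives -33.9 kcal/mol, where B3LYP-D3(BJ)/def2-TZVP gives -33.6 kcal/mol, 0.3 kcal/mol away, inside the margin.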